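Trust the drawing alone, and start at the reactant end. The reaction as drawn is `O=C1CC[N+:9](=[CH2:8])[N-:6]1.C/[N:7]=[CH:2]/CC(F)F>>C[N:7]1[N:6]2C(=O)CC[N:9]2[CH2:8][C@H:2]1CC(F)F`. One partner, `[CH2:8]=[N+:9]1CCC(=O)[N-:6]1`, carries a five-membered ring of three carbons and two nitrogens. One ring carbon is a carbonyl carbon, and two are methylene carbons. N9 bears a formal plus charge and a double bond to the exocyclic carbon C8. N6, with the formal minus charge, is bonded to N9 and to the carbonyl carbon. N6 and C8 are the two ends of the dipole, with N9 between them. The other partner, `C/[N:7]=[CH:2]/CC(F)F`, has a double bond between C2 and N7. N7 bears a methyl group, and C2 bears a difluoroethyl group.

Now read the labels across the arrow. Two bonds form, C8-C2 and N6-N7. C8-N9 drops to a single bond, and C2-N7 drops to a single bond as well. N6, N7, C2, C8 and N9 then stand in one ring. The drawn product, `CN1[C@H](CC(F)F)CN2CCC(=O)N21`, holds two five-membered rings. What class of step is this? As drawn, from left to right, this step is a 1,3-dipolar cycloaddition of an azomethine imine to an imine. This way round is one of two ways in which these two partners could add; calculation alone does not settle which way such partners take in an experiment.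

Two conventions hold from here on. What follows is electronic energy at B3LYP-D3(BJ)/def2-SVP in the gas phase, with each barrier counted from the complex of the two partners, wherever nothing else is named. By bond order is meant the Wiberg bond order in the IAO basis, by charge the IAO charge.

What do C8-C2 and N6-N7 measure at the outset? Once 2% of the stretch of the path in which the bonds change lies behind, the electronic energy at B3LYP-D3(BJ)/def2-SVP in the gas phase has come to 12.3 kcal/mol above the complex of the two partners; C8-C2 measures 2.57 Å (bond order 0.07), N6-N7 measures 2.69 Å (0.04).

Where does the transition state lie? The transition state is reached at 42% of the stretch of the path in which the bonds change. The calculation's transition state is endo: the methyl group on N7 points to the side of N9, the middle atom of the dipole. How high does it stand? The calculation finds a 27.2 kcal/mol barrier in electronic energy above the complex of the two partners at B3LYP-D3(BJ)/def2-SVP in the gas phase. Beside it stands a 32.4 kcal/mol barrier in electronic energy above the complex of the two partners at ωB97M-V/def2-TZVP//B3LYP-D3(BJ)/def2-SVP in the gas phase.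

How much of their change have the forming bonds made there? The two forming bonds have made 43% of their change in bond order at the transition state, on average: by that measure (under 40% early, over 60% late) it is central; where it lies on the way, in per cent of the stretch, is another measure. Which of the two has come further at that point? At the transition state, N6-N7 is less advanced than C8-C2.

Do C8-C2 and N6-N7 change together, or one after the other? Along the path C8-C2 changes before N6-N7. At which points has each made half of its change? C8-C2 has made half of its change by 38% of the stretch of the path in which the bonds change, and N6-N7 has made half of its change by 64% of that stretch.

And what do C8-C2 and N6-N7 measure near the close of the stretch? Once 97% of the stretch of the path in which the bonds change lies behind, the electronic energy at B3LYP-D3(BJ)/def2-SVP in the gas phase has come to 11.7 kcal/mol above the complex of the two partners; C8-C2 measures 1.55 Å (bond order 0.96), N6-N7 measures 1.56 Å (0.88). The path goes on beyond the point at 97% of that stretch: the energy there is still 14.0 kcal/mol above the minimum at the product end of the path. The step comes with a reaction energy that comes to -2.3 kcal/mol in electronic energy between the minima at the two ends of the path at B3LYP-D3(BJ)/def2-SVP in the gas phase.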